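The bonds I have to make in `C[C:1](=[O:2])/[CH:3]=[CH:5]/C(F)(F)F.C[C:4](c1ccco1)=[CH2:8]>>C[C:1]1=[CH:3][C@H:5](C(F)(F)F)[C@@:4](C)(c2ccco2)[CH2:8][O:2]1` are C5-C4 and O2-C8. C1-O2 drops to a single bond. C4-C8 drops to a single bond. C5-C3 drops to a single bond. C3-C1 rises to a double bond. I read the drawn product: O2, C1, C3, C5, C4 and C8 make up a six-membered ring. As drawn, from left to right, this step is a hetero-Diels-Alder reaction of a heterodiene with an alkene.

At the saddle point the reacting atoms form a ring of six atoms, and the shape is endo. Endo and exo go by the alkene's methyl group here, and not by its aryl group. I note where the structures come from. The saddle point and the minima on both sides were optimised at B3LYP-D3(BJ)/def2-SVP. Every other level here is a single point on those structures. I have two questions. How high is the barrier? What does each of the other levels give for it?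

Unless something else is named, barriers are counted from the separated molecules and given in electronic energy, in the gas phase, at B3LYP-D3(BJ)/def2-SVP. I fix my starting figure: the calculation gives a barrier of 21.5 kcal/mol above the separated molecules, in electronic energy at B3LYP-D3(BJ)/def2-SVP in the gas phase. Now I go through the other levels, name by name. Next comes a barrier of 27.6 kcal/mol above the separated molecules, in electronic energy at B3LYP-D3(BJ)/def2-TZVP//B3LYP-D3(BJ)/def2-SVP in the gas phase. I write down a barrier of 25.7 kcal/mol above the separated molecules, in electronic energy at PBE0-D3(BJ)/def2-TZVP//B3LYP-D3(BJ)/def2-SVP in the gas phase. Then I have a barrier of 27.4 kcal/mol above the separated molecules, in electronic energy at M06-2X/6-311+G(d,p)//B3LYP-D3(BJ)/def2-SVP in the gas phase. I add a barrier of 26.9 kcal/mol above the separated molecules, in electronic energy at ωB97X-D/def2-SVP//B3LYP-D3(BJ)/def2-SVP in the gas phase. My list closes with a barrier of 30.4 kcal/mol above the separated molecules, in electronic energy at ωB97M-V/def2-TZVP//B3LYP-D3(BJ)/def2-SVP in the gas phase.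

Now the other end of the path. What separates the two reactants from the product? I begin with a reaction energy of -28.3 kcal/mol between the separate, relaxed molecules of the two sides, in electronic energy at B3LYP-D3(BJ)/def2-SVP in the gas phase. Next comes a reaction energy of -18.8 kcal/mol between the separate, relaxed molecules of the two sides, in electronic energy at B3LYP-D3(BJ)/def2-TZVP//B3LYP-D3(BJ)/def2-SVP in the gas phase. I write down a reaction energy of -29.4 kcal/mol between the separate, relaxed molecules of the two sides, in electronic energy at PBE0-D3(BJ)/def2-TZVP//B3LYP-D3(BJ)/def2-SVP in the gas phase. Then I have a reaction energy of -31.2 kcal/mol between the separate, relaxed molecules of the two sides, in electronic energy at M06-2X/6-311+G(d,p)//B3LYP-D3(BJ)/def2-SVP in the gas phase. I add a reaction energy of -34.8 kcal/mol between the separate, relaxed molecules of the two sides, in electronic energy at ωB97X-D/def2-SVP//B3LYP-D3(BJ)/def2-SVP in the gas phase. My list closes with a reaction energy of -29.1 kcal/mol between the separate, relaxed molecules of the two sides, in electronic energy at ωB97M-V/def2-TZVP//B3LYP-D3(BJ)/def2-SVP in the gas phase.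

Back to the barrier. How far does each level stand from the level of the optimisation, and on which side? I keep the same order of names. With B3LYP-D3(BJ)/def2-SVP as the reference, B3LYP-D3(BJ)/def2-TZVP//B3LYP-D3(BJ)/def2-SVP gives a barrier, counted from the separated molecules, that is 6.1 kcal/mol higher, in electronic energy in the gas phase. I go on to the next name. With B3LYP-D3(BJ)/def2-SVP as the reference, PBE0-D3(BJ)/def2-TZVP//B3LYP-D3(BJ)/def2-SVP gives a barrier, counted from the separated molecules, that is 4.2 kcal/mol higher, in electronic energy in the gas phase. Then with B3LYP-D3(BJ)/def2-SVP as the reference, M06-2X/6-311+G(d,p)//B3LYP-D3(BJ)/def2-SVP gives a barrier, counted from the separated molecules, that is 5.9 kcal/mol higher, in electronic energy in the gas phase. Two names remain. Next, with B3LYP-D3(BJ)/def2-SVP as the reference, ωB97X-D/def2-SVP//B3LYP-D3(BJ)/def2-SVP gives a barrier, counted from the separated molecules, that is 5.4 kcal/mol higher, in electronic energy in the gas phase. Finally, with B3LYP-D3(BJ)/def2-SVP as the reference, ωB97M-V/def2-TZVP//B3LYP-D3(BJ)/def2-SVP gives a barrier, counted from the separated molecules, that is 8.9 kcal/mol higher, in electronic energy in the gas phase.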